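Which bonds are made and which are lost across `C[CH:6]=[C:2]=O.Fc1cc(F)cc([CH:7]=[O:9])c1>>C[C@H:6]1[C:2](=O)[O:9][C@H:7]1c1cc(F)cc(F)c1`, and what does each molecule become?

The step drawn here, read from left to right, is a [2+2] cycloaddition of a ketene with a carbonyl compound to a beta-lactone.

C6-C7 and C2-O9 have to be made, each joining an atom of one molecule to an atom of the other. C6-C2, drawn double in the ketene, drops to a single bond. C7-O9, drawn double in the aldehyde, drops to a single bond. No pair of atoms bonded on the left side is parted on the right. The ketene `C[CH:6]=[C:2]=O` brings C6 and C2, with a methyl group and a hydrogen on C6 and a doubly bonded oxygen on C2. The aldehyde `[O:9]=[CH:7]c1cc(F)cc(F)c1` brings C7 and O9. C7 carries a hydrogen and a benzene ring, and that ring has a fluorine atom at both positions meta to the ring carbon bonded to C7. The product `C[C@H:6]1[C:2](=O)[O:9][C@H:7]1c1cc(F)cc(F)c1` is a ring of four atoms, running C6, C2, O9, C7 and closed by the new bond C6-C7. With O9 bonded to it, C2 is the carbonyl carbon of a cyclic ester, and O9 is the ring oxygen. C6 and C7 are stereocentres on the right side, and the drawing gives a definite configuration at each. Every atom of the two molecules on the left stands in the product, and nothing is split off.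

The level is B3LYP-D3(BJ)/def2-SVP in the gas phase, for geometries and harmonic frequencies too; a reaction energy here is the product side's energy less the reactant side's, taken between the separate, relaxed molecules of the two sides; throughout this class two molecules become one; each species counts as an ideal gas at 1 atm, 298.15 K. In electronic energy the reaction energy is -30.7 kcal/mol, in free energy -13.1 kcal/mol: this step's correction comes to +17.6 kcal/mol. +14.1 kcal/mol is the entropy term by itself: two freely moving molecules have become one, which trades translation and rotation for vibration; beside the entropy term stands +3.5 kcal/mol of zero-point energy and thermal enthalpy. Class aside, over 22,021 computed steps in which two molecules become one, none larger than 28 non-hydrogen atoms, +18.1 kcal/mol is the median correction, and from +16.1 kcal/mol to +19.7 kcal/mol lie four in five; for a similar step of a class not counted here: add 18.1 kcal/mol to its electronic reaction energy; margin 2.0 kcal/mol. That margin comes from the classes counted, most of them cycloadditions, and does not hold for every class: many steps that join two molecules add only about 15 kcal/mol. In this class by itself 383 steps are counted: a median correction of +18.2 kcal/mol, with four in five from +17.1 kcal/mol to +19.0 kcal/mol; the step told here stands inside that range. On a further step of the class the estimate of the reaction energy in free energy is its electronic reaction energy plus 18.2 kcal/mol, give or take 1.1 kcal/mol, that range's farthest reach from its median; the margins told here describe the correction's spread, not the reaction energy's accuracy. The coarser rule, worked on this step, gives -12.6 kcal/mol where the calculation has -13.1 kcal/mol: 0.5 kcal/mol apart, inside the coarser rule's margin of 2.0 kcal/mol. With the class's median instead, -30.7 kcal/mol plus 18.2 kcal/mol makes -12.5 kcal/mol, 0.6 kcal/mol away from the computed -13.1 kcal/mol, inside the class's margin of 1.1 kcal/mol; on this step the rule by the count of molecules is the closer of the two.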